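The reaction as drawn is `O=[C:9]=[C:3](Cl)Cl.CCC(=O)C(C)(C)[C:6]#[CH:1]>>CCC(=O)C(C)(C)[C:6]1=[CH:1][C:3](Cl)(Cl)[C:9]1=O`. The step drawn here, read from left to right, is a [2+2] cycloaddition of a ketene with an alkyne to a cyclobutenone. Two bonds have to form, C3-C1 and C9-C6, and no atom leaves either partner. C3-C9 drops to a single bond, and C6-C1, a triple bond on the left, drops to a double bond. One of the two reactants is dichloroketene, in which C9 carries a doubly bonded oxygen atom and is doubly bonded to C3, and C3 bears two chlorine atoms. The other reactant is a terminal alkyne. C1 bears one hydrogen atom, and C6 is joined to a carbon that carries two methyl groups and a propanoyl group. The product is a single molecule with a four-membered carbon ring, in which C6 is bonded to C1 and C9, and C3 stands between C1 and C9. The two chlorine atoms at C3 now sit on a carbon with four single bonds. The product holds two ketone groups, one in the ring at C9 and one in the side chain on C6. The two levels differ in how the energy is computed, not in the structures: the geometries are those of B3LYP-D3(BJ)/def2-SVP; electronic energies in the gas phase are used throughout; a reaction energy is the difference between the separate, relaxed molecules of the two sides. At B3LYP-D3(BJ)/def2-SVP this step's reaction energy is -58.8 kcal/mol; at B3LYP-D3(BJ)/def2-TZVP it is -51.5 kcal/mol, a shift of +7.3 kcal/mol. In this class, with 108 steps counted, the median shift is +7.3 kcal/mol and eight of ten fall between +6.0 kcal/mol and +9.0 kcal/mol; this step is among those counted and lies inside that span. As to a further step of the class, the estimate of the reaction energy at B3LYP-D3(BJ)/def2-TZVP is the value at B3LYP-D3(BJ)/def2-SVP plus 7.3 kcal/mol, give or take 1.7 kcal/mol (how far that span reaches from its median); such a margin covers the move from one level to the other and says nothing of the error left at the second. On this step -58.8 kcal/mol plus 7.3 kcal/mol gives -51.5 kcal/mol, which is the value computed at B3LYP-D3(BJ)/def2-TZVP to the tenth; taken over unchanged, the value at B3LYP-D3(BJ)/def2-SVP would lie 7.3 kcal/mol from the one at B3LYP-D3(BJ)/def2-TZVP.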